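`CN(C)C(=O)[C@@]1(C)C[C@H:4]2[CH:2]=[N:9][C@@H:8]1[N:6]=[N:7]2`

The bonds to watch are C4-N7 and N6-C8: what becomes of them in `CN(C)C(=O)[C@@]1(C)C[C@H:4]2[CH:2]=[N:9][C@@H:8]1[N:6]=[N:7]2>>CN(C)C(=O)[C@@]1(C)C[CH:4]=[CH:2][N:9]=[CH:8]1.[N:7]#[N:6]`? The step drawn here, read from left to right, is a retro-Diels-Alder loss of dinitrogen from the bicyclic adduct of an azine and an alkene. Both of those bonds break, and no bond forms between atoms that were apart. What does the reactant look like? C4 and C8 are its bridgeheads, each carrying one hydrogen, and three bridges of two atoms join them. One bridge is N7 and N6, linked by a double bond. The second is C2 and N9, also linked by a double bond, with one hydrogen on C2. The third is a methylene group on C4, bonded to a quaternary carbon on C8, and that quaternary carbon carries a methyl group and the dimethylamide group. What leaves? N6 and N7 depart as dinitrogen, and N7-N6 rises to a triple bond. What is new in the six-membered ring left behind? C4-C2 rises to a double bond, C8-N9 rises to a double bond, and N9-C2 drops to a single bond. Both barriers are electronic energies in the gas phase, counted from the reactant at its lowest located minimum, on geometries from B3LYP-D3(BJ)/def2-SVP. This step's barrier reads 7.5 kcal/mol at B3LYP/def2-SVP and 7.9 kcal/mol at B3LYP-D3(BJ)/def2-SVP, a move by +0.4 kcal/mol. Its class, 376 steps computed alike, has a median of +0.3 kcal/mol for that change, with eight of ten from +0.1 kcal/mol to +0.6 kcal/mol: this step lies inside that span. The class's median move is small, +0.3 kcal/mol, so it is the allowance that counts; what carries over to a next step computed alike is the barrier at B3LYP/def2-SVP plus the class's median, with an allowance of 0.3 kcal/mol, as an estimate of the barrier at B3LYP-D3(BJ)/def2-SVP: it held in eight of ten or more of these steps. On this step itself the barrier at B3LYP/def2-SVP lies 0.4 kcal/mol from the one at B3LYP-D3(BJ)/def2-SVP; the median added brings it to 7.8 kcal/mol, 0.1 kcal/mol away: within the allowance. This step is itself among the 376 steps counted.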